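`O=[N+]([O-])c1cccc(/[C:4]([CH:11]=[CH2:6])=[CH:7]/[CH:9]=[CH:5]\[CH3:2])c1`

H2-C2 has to break. Both paths break that bond, and I read it off the labelled reactant, `O=[N+]([O-])c1cccc(/[C:4]([CH:11]=[CH2:6])=[CH:7]/[CH:9]=[CH:5]\[CH3:2])c1`. C2 is the methyl carbon at one end of the chain. I walk along it: C2, C5, C9, C7, C4, C11, C6. That makes seven carbons, with double bonds at C5-C9, C7-C4 and C11-C6. The aryl ring with its nitro group is bonded to C4.

H2 needs a new carbon. I see two sites. One is C6, at the other end of the chain. There H2-C6 forms, in `O=[N+]([O-])c1cccc(/[C:4]([CH:11]=[CH2:6])=[CH:7]/[CH:9]=[CH:5]\[CH3:2])c1>>O=[N+]([O-])c1cccc([C:4](=[CH:11]/[CH3:6])/[CH:7]=[CH:9]\[CH:5]=[CH2:2])c1`. The double bonds then shift along the whole chain. C2-C5 rises to a double bond, C5-C9 drops to a single bond, C9-C7 rises to a double bond, C7-C4 drops to a single bond, C4-C11 rises to a double bond and C11-C6 drops to a single bond. That is the one-seven hydrogen shift to EZ-alkenes.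

The other site is C4, the carbon that bears the aryl ring. There H2-C4 forms, in `C=C/[C:4](c1cccc([N+](=O)[O-])c1)=[CH:7]\[CH:9]=[CH:5]/[CH3:2]>>C=C[C@@H:4](c1cccc([N+](=O)[O-])c1)/[CH:7]=[CH:9]\[CH:5]=[CH2:2]`. C2-C5 rises to a double bond, C5-C9 drops to a single bond, C9-C7 rises to a double bond and C7-C4 drops to a single bond. The vinyl group on C4 stays as drawn. That is the one-five hydrogen shift to Z-alkene.

So the fork is plain: H2 leaves C2, and it goes to C6 or to C4. What is open? How far has each bond to H2 come at its saddle point? How high does each saddle point stand? Which path has the lower barrier? How do the two product sides compare?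

I need a measure of progress. Bond orders are Wiberg bond orders in the IAO basis, at B3LYP-D3(BJ)/def2-SVP.

I take the one-seven hydrogen shift now. H2 moves from C2 to C6. Here H2-C6 has made 48% of its change in bond order at the transition state of the one-seven hydrogen shift to EZ-alkenes path. And the bond it leaves? H2-C2 and H2-C6 are about equally far along at the transition state of the one-seven hydrogen shift to EZ-alkenes path.

Now the one-five hydrogen shift. H2 moves from C2 to C4. Here H2-C4 has made 48% of its change in bond order at the transition state of the one-five hydrogen shift to Z-alkene path.

Both saddle points are placed. Now their heights. Energies are given in electronic energy at ωB97M-V/def2-TZVP//B3LYP-D3(BJ)/def2-SVP in the gas phase, unless something else is named, and a barrier is counted from the reactant at its lowest located minimum. Both paths leave from `C=C/C(=C\C=C/C)c1cccc([N+](=O)[O-])c1`. Setting the two side by side, from the one-seven hydrogen shift to EZ-alkenes path to the one-five hydrogen shift to Z-alkene path the barrier in electronic energy above the reactant at its lowest located minimum at ωB97M-V/def2-TZVP//B3LYP-D3(BJ)/def2-SVP in the gas phase goes up by 14.6 kcal/mol, from 27.6 kcal/mol to 42.2 kcal/mol. That gap gives the verdict: the one-seven hydrogen shift to EZ-alkenes path is favoured over the one-five hydrogen shift to Z-alkene path, of the paths computed.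

What sets the two saddle points apart? I ask where each one stands on its path. The transition state is central in both paths. And the bond changes at those points? The two paths are about the same in the mean share of their change in bond order that the two forming and breaking bonds have made, the share of its change in bond order that H2-C2 has made and the synchronicity, all at the transition state.

The drawn products differ. In one, C4 has a double bond to C11. In the other, C4 carries the former H2 and has four single bonds. How do the two product sides compare in energy? The reaction energy in electronic energy between the separate, relaxed molecules of the two sides at ωB97M-V/def2-TZVP//B3LYP-D3(BJ)/def2-SVP in the gas phase on the one-seven hydrogen shift to EZ-alkenes path, 0.7 kcal/mol, is lower than that on the one-five hydrogen shift to Z-alkene path, 7.1 kcal/mol.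

I take one more look at the two barriers, from the calculation that gave the geometries. The barrier in electronic energy above the reactant at its lowest located minimum at B3LYP-D3(BJ)/def2-SVP in the gas phase on the one-five hydrogen shift to Z-alkene path, 40.6 kcal/mol, is higher than that on the one-seven hydrogen shift to EZ-alkenes path, 21.6 kcal/mol.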